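`O=c1o[cH:3][cH:1][cH:8][c:4]1C(F)(F)F.CS[C:5]#[CH:2]>>CS[C:5]1=[CH:2][C@:4]2(C(F)(F)F)C(=O)O[C@H:3]1[CH:1]=[CH:8]2`

`O=c1o[cH:3][cH:1][cH:8][c:4]1C(F)(F)F.FC(F)(F)[C:5]#[CH:2]>>O=C1O[C@H:3]2[CH:1]=[CH:8][C@:4]1(C(F)(F)F)[CH:2]=[C:5]2C(F)(F)F`

Each of the two reactions drawn here, read from left to right, is a Diels-Alder reaction of a 2-pyrone with an alkyne.

The methylthio member and the trifluoromethyl member differ in a single group, the one on C5 of the alkyne: a methylthio group in the methylthio member, a trifluoromethyl group in the trifluoromethyl member. The pyrone is common to both, and its ring holds one oxygen and a carbonyl carbon. Its diene runs through C3, C1, C8 and C4. C3 is bonded to the ring oxygen; C4 is bonded to the carbonyl carbon and carries a trifluoromethyl group of its own, present in both members and separate from the group that is varied. The alkyne is terminal: C2 carries a hydrogen, and C5 carries the varied group. Two bonds form, C4-C2 and C3-C5, and none breaks as drawn. The varied group therefore sits directly on an atom that gains a bond. C1-C3 and C4-C8 each drop to a single bond, C8-C1 rises to a double bond, and C2-C5 passes from a triple to a double bond. Each product is a bridged bicyclic lactone with C3 and C4 as its bridgeheads. Three two-atom bridges join them: the oxygen and carbonyl carbon of the lactone, C1 and C8, and C2 and C5. The varied group remains on C5, which is bonded to the bridgehead C3.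

The kind of energy and the level stay the same throughout: electronic energy, at B3LYP-D3(BJ)/def2-SVP; gaps of 1.0 kcal/mol or less are left uncalled; either member's barrier starts from the separated molecules; both media use one set of geometries, optimised in the gas phase.

The methylthio member comes to a barrier of 15.2 kcal/mol in the gas phase, the trifluoromethyl member to one of 14.3 kcal/mol, a gap of 0.9 kcal/mol: too close to call.

In a conductor-like polarizable continuum model of acetonitrile one finds a barrier of 17.6 kcal/mol for the methylthio member and of 16.4 kcal/mol for the trifluoromethyl member: the two lie 1.2 kcal/mol apart, and the trifluoromethyl member has the lower barrier.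

From the gas phase to the conductor-like model of acetonitrile the methylthio member's barrier moves by +2.4 kcal/mol and the trifluoromethyl member's by +2.1 kcal/mol; the gap between the two, counted as the trifluoromethyl member's barrier less the methylthio member's, changes from -0.9 kcal/mol to -1.2 kcal/mol, by 0.3 kcal/mol.

Taking the counted pairs of the class together, 533 pairs of 315 reactions, the sizes of the moves have these medians: 1.2 kcal/mol for a barrier, 0.5 kcal/mol for a gap; for eight of ten gaps the move is 0.9 kcal/mol or less; the order that is called in the gas phase, in 344 pairs, stands in the conductor-like model of acetonitrile in 308, is turned round in none and is too close to call in 36; this pair is among those counted.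

Should a further pair of this class come up, take the gap in the gas phase as the estimate of the gap in the conductor-like model of acetonitrile, usually to within 0.9 kcal/mol; the barriers themselves move at least twice as far: 1.2 kcal/mol in the median against 0.5 kcal/mol; the 0.9 kcal/mol comes from the spread of the gaps' moves and says nothing of the error of the continuum model.

Worked on this pair: a move of 0.3 kcal/mol, within the allowance of 0.9 kcal/mol; and an order that cannot be called in the gas phase is called in the conductor-like model of acetonitrile: the lower barrier is the trifluoromethyl member's.

How often such an estimate holds was counted on some computed cases of the class; for further cases it may hold less often.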